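Which bonds have to be made and broken in `C[SiH:3](C)[O:8]/[CH:6]=[CH:7]\[CH:1]=[N:5]\C(F)F>>C[SiH:3](C)[N:5](C(F)F)/[CH:1]=[CH:7]\[CH:6]=[O:8]`? N5-Si3 is the new bond, and O8-Si3 breaks. Si3 starts on O8, at one end of the chain O8, C6, C7, C1, N5, and it ends on N5, at the other end. The chain has to rebuild itself as well: C1-C7 rises to a double bond and C6-O8 rises to a double bond, while N5-C1 drops to a single bond and C7-C6 drops to a single bond. The difluoromethyl group stays on N5 throughout.

The step drawn here, read from left to right, is a 1,5-shift of a silyl group from oxygen to nitrogen.

What has to be known next? A number for this barrier belongs to a level, and a sceptic asks for that level straight away. The saddle point and the minima on both sides were optimised at B3LYP-D3(BJ)/def2-SVP, and every other level here is a single point on those structures. Three questions are open. How high is the saddle point above the reactant? Which side of the reaction lies lower? How far do these numbers differ from level to level?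

Energies are given in electronic energy at B3LYP-D3(BJ)/def2-SVP in the gas phase, unless something else is named, and a barrier is counted from the reactant at its lowest located minimum. For the height of the saddle point, the calculation finds a barrier in electronic energy above the reactant at its lowest located minimum at B3LYP-D3(BJ)/def2-SVP in the gas phase that comes to 6.1 kcal/mol. The balance between the two sides comes out as a reaction energy of 0.3 kcal/mol in electronic energy between the separate, relaxed molecules of the two sides at B3LYP-D3(BJ)/def2-SVP in the gas phase.

Now the same structures go through a first single point. What does the saddle point cost there? The answer is a barrier in electronic energy above the reactant at its lowest located minimum at PBE0-D3(BJ)/def2-SVP//B3LYP-D3(BJ)/def2-SVP in the gas phase that comes to 3.8 kcal/mol. Set against B3LYP-D3(BJ)/def2-SVP, PBE0-D3(BJ)/def2-SVP//B3LYP-D3(BJ)/def2-SVP lowers the barrier, counted from the reactant at its lowest located minimum, by 2.2 kcal/mol, both in electronic energy in the gas phase. The two sides, for their part, are separated by a reaction energy of -1.1 kcal/mol in electronic energy between the separate, relaxed molecules of the two sides at PBE0-D3(BJ)/def2-SVP//B3LYP-D3(BJ)/def2-SVP in the gas phase.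

The remaining test is one more single point, again on the structures already in hand. What stands between reactant and saddle point now is a barrier in electronic energy above the reactant at its lowest located minimum at ωB97X-D/def2-TZVP//B3LYP-D3(BJ)/def2-SVP in the gas phase that comes to 7.3 kcal/mol. For the balance of the step, this single point yields a reaction energy of 0.7 kcal/mol in electronic energy between the separate, relaxed molecules of the two sides at ωB97X-D/def2-TZVP//B3LYP-D3(BJ)/def2-SVP in the gas phase. Set against B3LYP-D3(BJ)/def2-SVP, ωB97X-D/def2-TZVP//B3LYP-D3(BJ)/def2-SVP raises the barrier, counted from the reactant at its lowest located minimum, by 1.2 kcal/mol, both in electronic energy in the gas phase.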